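`[H]/N=[C:7](\[NH-:2])[N@@+:4]1(N)C[C:3]1=C`

Bonds to track: N2-C3 forms and N4-C3 breaks, both in the same step. Nothing else is made or cut as drawn.

The reactant is `[H]/N=[C:7](\[NH-:2])[N@@+:4]1(N)C[C:3]1=C`. N4 carries the formal positive charge and sits in a three-membered ring with C3 and a methylene carbon; C3 also bears the methylene group outside the ring. N4 holds an amino group and C7 as well. C7 is the carbon with the imine nitrogen and the anionic N2. So plus and minus charge are two bonds apart, linked through C7.

The product is `[H]/N=[C:7]1\[NH:2][C:3](=C)C[N:4]1N`, a five-membered ring with no formal charges. C3 has moved from N4 to N2, and N4 keeps C7 and the ring methylene carbon.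

At the saddle point the reacting atoms N2, C7, N4 and C3 form a ring of four atoms.

Questions for myself. How high is the climb out of the reactant minimum? How much does that number move when the same set of optimised structures is re-evaluated at the other levels?

Convention before any energy: barriers are counted from the minimum at the reactant end of the path; unless something else is named they are given in electronic energy, in the gas phase, at B3LYP-D3(BJ)/def2-SVP.

For the climb, the geometry's own level gives a 22.6 kcal/mol barrier in electronic energy above the minimum at the reactant end of the path at B3LYP-D3(BJ)/def2-SVP in the gas phase. The other end of the path is reached with a reaction energy in electronic energy between the minima at the two ends of the path at B3LYP-D3(BJ)/def2-SVP in the gas phase that comes to -74.8 kcal/mol.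

Now the same name with the dispersion term left off, as a single point. That yields a 22.4 kcal/mol barrier in electronic energy above the minimum at the reactant end of the path at B3LYP/def2-SVP//B3LYP-D3(BJ)/def2-SVP in the gas phase. On the dispersion term itself: at B3LYP-D3(BJ)/def2-SVP, in electronic energy, the D3(BJ) dispersion term moves the barrier, counted from the minimum at the reactant end of the path, by 0.1 kcal/mol, which counts as about the same.

Then the remaining level, again as a single point. The calculation finds a 26.4 kcal/mol barrier in electronic energy above the minimum at the reactant end of the path at M06-2X/def2-TZVP//B3LYP-D3(BJ)/def2-SVP in the gas phase. Alongside it comes a reaction energy in electronic energy between the minima at the two ends of the path at M06-2X/def2-TZVP//B3LYP-D3(BJ)/def2-SVP in the gas phase that comes to -70.3 kcal/mol. Note for later: going from B3LYP-D3(BJ)/def2-SVP to M06-2X/def2-TZVP//B3LYP-D3(BJ)/def2-SVP, in electronic energy in the gas phase, raises the barrier, counted from the minimum at the reactant end of the path, by 3.8 kcal/mol.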